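Read the two reactants as drawn. The hydroxy member is `[H]/N=[C:1](/[N:4]=[C:7](\C)O)[C:5](N)=O` and the amino member is `[H]/N=[C:1](/[N:4]=[C:7](\C)N)[C:5](N)=O`. In each, C1 bears an imine nitrogen, the bridging N4 and the amide carbon C5. N4 is doubly bonded to C7, and C7 bears a methyl group and the group that varies. The change sits directly on a reacting atom. Written out for the hydroxy member, the step is `[H]/N=[C:1](/[N:4]=[C:7](\C)O)[C:5](N)=O>>C[C:7](O)([N:4]=[C:1]=N)[C:5](N)=O`. C5-C1 breaks and C5-C7 forms, with C1, N4, C7 and C5 making a ring of four atoms at the saddle point. In the product C7 is a saturated carbon with four single bonds, and C1 stands between two double bonds to nitrogen.

What would one expect from swapping the group on C7? The forecaster reasoned that the amide carbon would attack C7 like a nucleophile, so that the barrier should depend on how readily C7 accepts it. It reasoned that both groups would feed lone-pair density into the double bond between C7 and N4, and that nitrogen should do this the more strongly. The forecaster argued that this stabilisation of the reactant would be given up at the transition state, and that the hydroxy member would give up less of it. The forecaster concluded that the hydroxy member should have the lower barrier.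

For the energies, the level is B3LYP-D3/TZVP in the gas phase and the energies are given in electronic energy, unless something else is named; a barrier is counted from the reactant as the data set optimised it on its own. The energies are the RGD1 data set's own, at B3LYP-D3/TZVP; the set assigned each saddle point to its reaction with a trained classifier and reports no path followed from any of them at a DFT level; bond orders and charges are ours, at B3LYP-D3(BJ)/def2-SVP on the data set's geometries. On the two barriers: the barrier in electronic energy at B3LYP-D3/TZVP in the gas phase (above the reactant as the data set optimised it on its own) of the hydroxy member and that of the amino member lie 0.9 kcal/mol apart, which counts as about the same. On the barriers of the two members: the blind forecast that the hydroxy member would have the lower barrier does not hold: the barrier in electronic energy at B3LYP-D3/TZVP in the gas phase (above the reactant as the data set optimised it on its own) for the amino member, 71.2 kcal/mol, and that for the hydroxy member, 70.3 kcal/mol, are about the same.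

Now the two saddle points. The group stands on C7. The bond to ask about next is C5-C7, and the calculation finds that C5-C7 at the transition state of the amino member, 2.30 Å, is longer than that bond at the transition state of the hydroxy member, 2.26 Å. For the bond that breaks, C5-C1 at the transition state of the hydroxy member, 2.08 Å, is shorter than that bond at the transition state of the amino member, 2.15 Å. For what comes now, the charges are IAO charges and the bond orders are of Wiberg's kind, in the IAO basis, at B3LYP-D3(BJ)/def2-SVP on the data set's geometries. Within each member, at the transition state of the hydroxy member, C5-C7 is less advanced than C5-C1, and at the transition state of the amino member, C5-C1 is further along than C5-C7. Overall, the transition state is central in both members.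

The charges on the reacting carbons come next. At the carbon that carries the varied group, the charge on C7 at the transition state of the amino member, 0.33 e, is more negative than that at the transition state of the hydroxy member, 0.42 e. On the migrating carbon, the charge on C5 at the transition state of the hydroxy member, 0.23 e, is more positive than that at the transition state of the amino member, 0.20 e. At the carbon it leaves, the charge on C1 at the transition state of the amino member, 0.30 e, and that at the transition state of the hydroxy member, 0.30 e, are about the same.

That leaves the product side, where the calculation finds that the reaction energy in electronic energy at B3LYP-D3/TZVP in the gas phase (between the molecules of the two sides, each as the data set optimised it on its own) for the hydroxy member, 4.9 kcal/mol, is lower than that for the amino member, 9.7 kcal/mol.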